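The groups at the reacting atoms can be read directly from the drawn reaction, `C[C:2](C)=[CH2:5].[H]/N=N/[CH2:1][CH3:7]>>[H]/N=N/[CH:1]=[CH2:7].C[CH:2](C)[CH3:5]`: a trans diazene unit stands on one carbon of an ethyl group, and two methyl groups stand on one carbon of an alkene. The steps of its class are taken from two public data sets and computed anew: those in which the same pattern of bonds between the same elements forms, breaks and changes in order.

The two molecules on the left are isobutene and ethyldiazene. In isobutene, C2 carries the two methyl groups and no hydrogen, and it is doubly bonded to C5, a methylene end with two hydrogens. In ethyldiazene, C1 is a methylene carbon that carries the diazene nitrogen, H1 and one further hydrogen, and it is joined to C7. C7 is a methyl carbon, with H7, two further hydrogens and no other group. The two hydrogens that change partners thus start on neighbouring carbons of the ethyl group and end on the two carbons of the alkene. The H1-C1 bond breaks and the C2-H1 bond forms, so H1 passes to the carbon bearing the methyl groups. The H7-C7 bond breaks and the C5-H7 bond forms, so H7 passes to the methylene end. No bond between heavy atoms forms across the two molecules, and the diazene unit and the two methyl groups take part in no bond change. At the saddle point the reacting atoms form a ring of six atoms: C1, H1, C2, C5, H7 and C7. C1-C7 rises to a double bond, and C2-C5 drops to a single bond. The products are vinyldiazene, with its new double bond between C1 and C7, and isobutane, in which C2 bears the former H1 and C5 is a methyl carbon bearing the former H7.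

Barriers from the separated molecules, in electronic energy, in the gas phase, on geometries optimised at B3LYP-D3(BJ)/def2-SVP. The barrier of this step: 46.4 kcal/mol at B3LYP/def2-SVP; 40.3 kcal/mol at B3LYP-D3(BJ)/def2-SVP; the move, -6.1 kcal/mol. Eight of ten of the 71 steps of its class computed alike show a move between -6.9 kcal/mol and -4.7 kcal/mol, with a median of -5.7 kcal/mol: this step lies inside that span. What to allow for on a next step of this class computed alike: 1.2 kcal/mol around the barrier at B3LYP/def2-SVP with the class's median added, as in eight of ten or more of these steps. This step's own sum, 40.7 kcal/mol, misses its barrier at B3LYP-D3(BJ)/def2-SVP by 0.4 kcal/mol: within the allowance; without the median added the miss is 6.1 kcal/mol; this step is one of the 71 steps counted.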